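What has to happen to the bonds in `C[C:9](=O)[O:8]/[C:1](C)=[N:5]/c1ccoc1>>C[C:9](=O)[N:5](c1ccoc1)[C:1](C)=[O:8]`, and what does that step come to?

The bond N5-C9 has to be made and the bond O8-C9 has to be broken. The step drawn here, read from left to right, is a Mumm rearrangement. On the left of the arrow stands a single molecule, an isoimide. Its O8 links C9, the carbonyl carbon of an acetyl group, to C1, and C1 is joined by a double bond to N5, the nitrogen that carries the furan ring. On the right of the arrow stands a single molecule again, an imide, an isomer of the first, in which N5 is bonded to two carbonyl carbons, C9 and C1. C9 keeps its carbonyl oxygen and exchanges O8 for N5 as its partner in a single bond. At C1 the drawing shows two further changes of bond type: C1-O8 rises to a double bond, and C1-N5 drops to a single bond. O8 is a bridging oxygen on the left, with two bonded neighbours, and a carbonyl oxygen on the right, with one. N5 has two bonded neighbours on the left and three on the right. The left-hand structure is drawn with O8 and the furan ring on opposite sides of the double bond C1-N5, and the right-hand structure has no such double bond.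

In this class one molecule becomes another; each reaction energy is the difference between the reactant and the product, each at its lowest located minimum: what the product side has, less what the reactant side has; the geometries, the harmonic frequencies and the energies all come from one level, B3LYP-D3(BJ)/def2-SVP in the gas phase; each species counts as an ideal gas at 1 atm, 298.15 K. The correction of this step is +1.4 kcal/mol: its reaction energy is -14.9 kcal/mol in electronic energy and -13.5 kcal/mol in free energy. The entropy term alone comes to +1.1 kcal/mol: as many molecules leave as entered, and what changes is mostly vibration; the rest of the correction, +0.3 kcal/mol, is zero-point energy and thermal enthalpy. Over all 14,077 computed steps in which one molecule becomes another, whatever their class, none larger than 26 non-hydrogen atoms, the corrections centre on a median of 0.0 kcal/mol, with four in five between -1.7 kcal/mol and +2.8 kcal/mol; where no class is known, nothing is added to the electronic reaction energy; keep a margin of 2.8 kcal/mol. Set apart as this class, 147 counted steps show a median correction of +1.7 kcal/mol, with +1.0 kcal/mol to +2.3 kcal/mol for four in five; this step lies inside that range. On a further step of the class the estimate of the reaction energy in free energy is its electronic reaction energy plus 1.7 kcal/mol, give or take 0.7 kcal/mol, as far as that range reaches from the median; neither margin says how accurate a reaction energy is at this level: each measures the spread of the correction. Here the rule by the count of molecules leaves -14.9 kcal/mol as it stands, and the calculation gives -13.5 kcal/mol: a gap of 1.4 kcal/mol, inside that rule's margin of 2.8 kcal/mol. With the class known, -14.9 kcal/mol plus 1.7 kcal/mol comes to -13.2 kcal/mol, which leaves 0.3 kcal/mol to the computed -13.5 kcal/mol, inside the class's margin of 0.7 kcal/mol; on this step the class's rule is the closer of the two.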